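What could the forecaster see? It had the drawing of the reaction and the list of bonds that change, with the level and the medium; every number of the calculation lay out of its sight. The drawing is this: `C[C@@:7](N)([C@@H:5](N)O)[C@@H:2](C)[OH:3]>>C[C@:7](N)([OH:3])[C@H:2](C)[C@@H:5](N)O`.

What can be read off it? On the left, C7 bears a methyl group, an amino group, C5 and C2. C5 bears an amino group and a hydroxyl group, and C2 bears a methyl group and the hydroxyl oxygen O3. On the right, O3 stands on C7 and C5 stands on C2. So C5-C2 and C7-O3 form, while C7-C5 and C2-O3 break. The bond joining C2 and C7 stands in both structures, no bond to hydrogen changes, and both structures are neutral.

The forecaster reasoned that this was a neutral double migration across a saturated bond. It thought that both migrating groups must pass through bridging positions above that bond at the same time. The forecaster argued that neither carbon would develop a stabilized cation or anion. It judged such a concerted double shift to be costly. Lone pairs on the amino and hydroxyl groups were expected to pull the barrier down a little. From these considerations the forecaster inferred its figure for the barrier. A bridging group was thought to sit midway between its old and new carbon. The forecaster expected C7-C5 and C5-C2 to be long and similar at the saddle point. It expected the forming one to be slightly the longer of the two, since the change would be nearly thermoneutral and symmetric in kind. It concluded that the transition state would lie at the center of the path.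

How high is the climb, then? The terms of any energy have to be fixed first: unless something else is named, an energy here is an electronic energy at M06-2X/def2-TZVP on geometries from B3LYP-D3(BJ)/def2-SVP in the gas phase, and a barrier is counted from the minimum at the reactant end of the path. For this exchange of partners the calculation gives a barrier in electronic energy above the minimum at the reactant end of the path at M06-2X/def2-TZVP//B3LYP-D3(BJ)/def2-SVP in the gas phase that comes to 97.7 kcal/mol. The blind forecast of 62.0 kcal/mol for the barrier in electronic energy above the minimum at the reactant end of the path at M06-2X/def2-TZVP//B3LYP-D3(BJ)/def2-SVP in the gas phase came out 35.7 kcal/mol too low. And what separates the two ends? They stand apart by a reaction energy of -3.0 kcal/mol in electronic energy between the minima at the two ends of the path at M06-2X/def2-TZVP//B3LYP-D3(BJ)/def2-SVP in the gas phase.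

Next comes the geometry. At the saddle point the reacting atoms form a ring of four atoms. What has become of the carbon-carbon bond that breaks? The path opens with C7-C5 measuring 1.56 Å at the reactant end of the path, and the saddle point has C7-C5 measuring 2.42 Å at the transition state. The forecast of 2.05 Å for C7-C5 came out 0.37 Å too short. And the carbon-carbon bond that forms? The product end of the path has C5-C2 measuring 1.55 Å at the product end of the path, and the saddle point has C5-C2 measuring 2.19 Å at the transition state. The forecast of 2.15 Å for C5-C2 came out 0.04 Å too short, which counts as a hit. The guess that the forming bond would be slightly the longer did not hold: C5-C2 is shorter than C7-C5 at the saddle point.

Where is the oxygen at that moment? The optimised saddle point places it with C2-O3 measuring 2.03 Å and C7-O3 measuring 2.35 Å.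

Distances alone leave open how much of each bond remains, so a further measure is needed. Here, by bond order is meant the Wiberg bond order in the IAO basis, by charge the IAO charge, at B3LYP-D3(BJ)/def2-SVP. The two breaking bonds appear at the saddle point with C7-C5 with a bond order of 0.18 at the transition state and C2-O3 with a bond order of 0.31. For the two forming bonds, the bond order of C7-O3 at the transition state, 0.10, is smaller than that of C5-C2, 0.34.

What do the atoms carry? Oxygen goes from O3 with a charge of -0.56 e at the reactant end of the path to O3 with a charge of -0.83 e at the transition state. Its new partner goes from C7 with a charge of 0.11 e at the reactant end of the path to C7 with a charge of 0.27 e at the transition state.

How far has each bond come? C7-C5 has covered 81% of the way to its product bond order, and C2-O3 has covered 71% of the way to its product bond order. C5-C2 has covered 35% of the way to its product bond order, and C7-O3 has covered 8% of the way to its product bond order. In what sequence do they move? Along the path C7-C5 changes before C7-O3, and along the path C2-O3 changes before C7-O3. On average the four forming and breaking bonds stand at 49% of their change in bond order at the transition state, with a synchronicity of 0.63 at the transition state. The path runs in one stage. One question remains, the place of the saddle point on the path. The blind forecast that the transition state would be central holds: the saddle point is central.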